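Take this step with me: `C[Si](C)(C)C[C@H:9](C)[C:4](=O)[CH:6]=[N+:1]=[N-:5]>>C[Si](C)(C)C[C@H:9](C)[CH:6]=[C:4]=O.[N:1]#[N:5]`. The step drawn here, read from left to right, is a Wolff rearrangement. Which bonds have to be made and broken? C9-C6 forms, C9-C4 breaks and C6-N1 breaks. What stands on the left? One molecule, `C[C@@H:9](C[Si](C)(C)C)[C:4](=O)[CH:6]=[N+:1]=[N-:5]`, a diazo ketone: C4 is its carbonyl carbon, and C6, which carries one hydrogen, joins C4 to the diazo unit. In that unit N1 bears the formal positive charge and N5 the formal negative charge. And on the right? Two molecules. One is `C[C@H:9]([CH:6]=[C:4]=O)C[Si](C)(C)C`, a ketene, and the other is dinitrogen, `[N:1]#[N:5]`, with N1 and N5 as its two atoms. In the ketene C4-C6 rises to a double bond, and C4 stands between C6 and the oxygen, double-bonded to each. In the dinitrogen N1-N5 rises to a triple bond, and neither nitrogen carries a formal charge. Which atom ends up with the new carbon-carbon bond? C6, the carbon that gives up N1. What sits at C9? A hydrogen, a methyl group and a trimethylsilylmethyl group, and C9 is a stereocentre. A reaction energy here is the product side's energy less the reactant side's, taken between the separate, relaxed molecules of the two sides; the class is one in which one molecule becomes two; everything here is at B3LYP-D3(BJ)/def2-SVP in the gas phase, the geometries and harmonic frequencies too; free energies are for ideal gases at 298.15 K, each species at 1 atm. This step's reaction energy: -20.8 kcal/mol in electronic energy, -34.0 kcal/mol in free energy; the correction is -13.2 kcal/mol. The entropy term alone comes to -11.2 kcal/mol: two molecules move and turn freely where one did, and what was vibration is now free motion; the remaining -2.0 kcal/mol of the correction comes from zero-point energy and thermal enthalpy. Whatever the class, over 8,144 computed steps in which one molecule becomes two, the largest with 24 non-hydrogen atoms, the median correction is -15.1 kcal/mol, four in five from -17.1 kcal/mol to -13.3 kcal/mol; without a class to go by, the estimate is the electronic reaction energy less 15.1 kcal/mol, give or take 2.0 kcal/mol. The margin is too narrow for some kinds of splitting, though, which take off about 18 kcal/mol. -12.7 kcal/mol is the median correction of 110 counted steps of this one class; four in five of them lie from -13.3 kcal/mol to -12.1 kcal/mol; the step told here stands inside that range. The finer rule puts the reaction energy in free energy of a further step of the class at its electronic reaction energy less 12.7 kcal/mol, margin 0.6 kcal/mol (how far that range reaches from its median); the two margins come from how far the corrections scatter; the error of the level itself is in neither. For this step the coarser estimate is -35.9 kcal/mol, the computed value -34.0 kcal/mol: 1.9 kcal/mol away, inside the coarser rule's margin of 2.0 kcal/mol. The class's rule yields -20.8 kcal/mol less 12.7 kcal/mol, that is -33.5 kcal/mol, and leaves 0.5 kcal/mol to the computed -34.0 kcal/mol: inside the class's margin of 0.6 kcal/mol; of the two the class's rule lands nearer. On the same geometries the more reliable ωB97M-V/def2-TZVP gives this step an electronic reaction energy of -32.3 kcal/mol.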